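In `FC(F)(F)[C:4]1=[CH:1][C@H:8](c2ccoc2)[O:3]1>>FC(F)(F)[C:4](/[CH:1]=[CH:8]/c1ccoc1)=[O:3]`, the bond that has to break is O3-C8, and no two atoms that start unconnected end up bonded. As drawn, from left to right, this step is a four-electron ring opening of a 2H-oxete.

The molecule on the left holds a four-membered ring of O3, C4, C1 and C8, with its one double bond between C4 and C1. The molecule on the right is an open-chain enone, a trifluoromethyl ketone with C4 as its carbonyl carbon. Once O3-C8 is gone, the ring is open. O3 starts as a ring oxygen with single bonds to two carbons and ends as a carbonyl oxygen: O3-C4 rises to a double bond. C4-C1 drops to a single bond. C1-C8 rises to a double bond, the alkene of the enone.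

C4 carries the trifluoromethyl group. C1 carries one hydrogen. C8 carries one hydrogen and a furan ring, attached through a beta carbon of the furan. On the left, C8 is a stereocentre, drawn with a defined configuration; on the right it is an alkene carbon, and the product has no stereocentre. The C1-C8 double bond of the product is drawn trans, with C4 and the furan ring on opposite sides.

The class is one in which one molecule becomes another; the level is B3LYP-D3(BJ)/def2-SVP in the gas phase, for geometries and harmonic frequencies too; a reaction energy here is the product side's energy less the reactant side's, taken between the reactant and the product, each at its lowest located minimum; free energies are for ideal gases at 298.15 K, each species at 1 atm. This step's reaction energy: -34.6 kcal/mol in electronic energy, -35.5 kcal/mol in free energy; the correction is -0.9 kcal/mol. By itself the entropy term is -1.1 kcal/mol: no molecule is gained or lost, so little free motion is traded for vibration or back; beside the entropy term stands +0.2 kcal/mol of zero-point energy and thermal enthalpy. For the 14,077 computed steps of whatever class in which one molecule becomes another, the largest with 26 non-hydrogen atoms, around a median of 0.0 kcal/mol, four in five of the corrections lie from -1.7 kcal/mol to +2.8 kcal/mol; without a class to go by, the estimate is the electronic reaction energy itself, give or take 2.8 kcal/mol. Set apart as this class, 319 counted steps show a median correction of -1.3 kcal/mol, with -2.0 kcal/mol to -0.7 kcal/mol for four in five; this step lies inside that range. For a further step of the class: take 1.3 kcal/mol off its electronic reaction energy to obtain the one in free energy; margin 0.7 kcal/mol, as far as that range reaches from the median; what the margin covers is the correction's spread, not the error of a reaction energy. On this step the coarser rule adds nothing: -34.6 kcal/mol against -35.5 kcal/mol computed, 0.9 kcal/mol apart, inside the coarser rule's margin of 2.8 kcal/mol. The class's rule, worked likewise: -34.6 kcal/mol less 1.3 kcal/mol gives -35.9 kcal/mol, 0.4 kcal/mol from the computed -35.5 kcal/mol, inside the class's margin of 0.7 kcal/mol; the nearer estimate is the class's.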